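The groups next to the metal come first, and they are read from the step of this rhodium hydride alkene complex: `[RhH:5]<-1(<-[C-]#[O+])(<-[C-]#[O+])(<-[CH:3](=[CH2:4]1)C[C@]1([C@@H](O)[C@@H](O)[C@@H](O1)n1ccc(=O)[nH]c1=O)CO)<-[P:2](C)(C)C>>[Rh:5](<-[P:2](C)(C)C)(<-[C-]#[O+])(<-[C-]#[O+])[C@@H:3](C[C@]1(CO)O[C@@H](n2c([nH]c(=O)cc2)=O)[C@@H]([C@@H]1O)O)[CH3:4]`. The ligands of Rh5 at the start include trimethylphosphine and two carbon monoxide ligands, and H5 and the alkene C3-C4 complete the set around Rh5. C3 also carries a carbon link to a sugar ring, and that ring holds a pyrimidine base. The drawing shows an insertion of an alkene into a rhodium-hydrogen bond that gives the branched alkyl. In the drawing C4-H5 forms while Rh5-H5 and Rh5-C4 break. Behind both energies and geometries stands a neural network potential, OrbMol v2. The alkene starts turned across the bond from Rh5 to H5 and must line up on the way.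

Given the structures, the kind of step and a remark on the starting form, and no number, the forecaster took the metal to be saturated, with H5 axial and the alkene in the equatorial plane. It reasoned that turning the alkene would weaken back-donation from the metal, while the carbonyl ligands already competed for that electron density, so much of the barrier would go on rotation and ligand reorganisation rather than on the hydrogen shift itself. Hydride migration on rhodium seemed easy to it, and it pictured an early saddle point with a ring of Rh5, H5, C4 and C3, in which Rh5-H5 had stretched only modestly and C4-H5 remained long but clearly bonding. It judged that placing the metal on the substituted carbon C3 pressed the sugar-bearing chain against the phosphine and carbonyls, which raised the barrier above that of the linear route. The product it saw as an unsaturated secondary alkyl that gained a bond from carbon to H5 and a metal-carbon bond but lost the alkene hold and the metal-hydride bond. An agostic contact or a weak contact from a sugar oxygen might recover some stability, it thought, but secondary alkyl strain would offset this and leave the step slightly downhill.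

The calculation answers this in turn, and the bonds at the moving hydrogen come first. Rh5-H5 is 1.57 Å in the reactant form and 1.63 Å in the transition structure, and the guess for Rh5-H5 at the transition state, 1.66 Å, lay 0.03 Å too long. C4-H5 goes from 1.58 Å at the transition state to 1.09 Å in the product form, and the guess for C4-H5 at the saddle point, 1.75 Å, turned out 0.17 Å too long. The alkene carbons and the metal follow. At the saddle point Rh5-C4 reads 2.25 Å, and at the transition state Rh5-C3 comes to 2.17 Å. At the saddle point C3-C4 stands at 1.43 Å; it is 1.40 Å in the reactant form and 1.54 Å in the product form. The ring of four atoms has these angles. The angle Rh5-H5-C4 measures 89° at the saddle, and at the saddle point the angle C3-Rh5-H5 comes to 79°. Rh5-P2 is 2.36 Å in the reactant form and 2.30 Å in the transition state.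

The energies come last. OrbMol v2 aims to copy ωB97M-V/def2-TZVPD; a small network trained at this level on like steps corrected the electronic energies. Zero-point energy is left out of the electronic energies, and a hydrogen moves in this step. Energies are gas-phase electronic energy, counted from the starting minimum. The step demands a climb of 17.0 kcal/mol to the saddle point. A single starting conformer stands behind the barrier. For the barrier the guess stood at 13.0 kcal/mol, 4.0 kcal/mol too low. The product form then faces a barrier of 18.4 kcal/mol for the way back. The step ends 1.4 kcal/mol below its start, and on end minus start the forecaster gave -2.0 kcal/mol, which is 0.6 kcal/mol too low. Just this step of the cycle was computed. Forms with the ligands rearranged were not computed.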